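Reaction as drawn: `[CH2:8]=[N+:9]=[N-:7].CN(C)C(=O)[CH:2]=[C:5](C)C>>CN(C)C(=O)[C@H:2]1[N:7]=[N:9][CH2:8][C:5]1(C)C`. Start with the alkene partner. C5 carries two methyl groups and is doubly bonded to C2. C2 carries one hydrogen and the dimethylamide group, with the carbonyl carbon attached directly to C2 and two methyl groups on the amide nitrogen. In the other partner, C8 is a methylene end, N7 is the terminal nitrogen, and N9 stands between them.

Two bonds form: C8-C5 and N7-C2. C5-C2 drops to a single bond, and so does C8-N9. A ring of five atoms closes, containing C2, C5, C8, N9 and N7, and the methyl groups and the amide stay where they were. As drawn, from left to right, this step is a 1,3-dipolar cycloaddition of a diazo compound to an alkene.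

Open questions for later me: how high is the barrier of this step, and which number does "the barrier" mean? One saddle point can be quoted in several kinds of energy, at several levels and in several media, so how far apart do those numbers lie?

For these notes, unless the sentence names something else, read every energy as electronic energy at ωB97M-V/def2-TZVP on geometries from B3LYP-D3(BJ)/def2-SVP in the gas phase and every barrier as measured from the separated molecules. On that footing, the saddle point comes with a 14.4 kcal/mol barrier at ωB97M-V/def2-TZVP//B3LYP-D3(BJ)/def2-SVP in the gas phase, in electronic energy, above the separated molecules.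

Now the kinds of energy, one at a time. Zero-point energy is the vibrational energy that a molecule keeps even in its lowest vibrational state. With that term included, the step shows a 16.5 kcal/mol barrier at ωB97M-V/def2-TZVP//B3LYP-D3(BJ)/def2-SVP in the gas phase, in electronic energy with zero-point energy, above the separated molecules. Enthalpy comes next, with a 15.3 kcal/mol barrier at ωB97M-V/def2-TZVP//B3LYP-D3(BJ)/def2-SVP in the gas phase, in enthalpy, above the separated molecules. Free energy brings a 29.1 kcal/mol barrier at ωB97M-V/def2-TZVP//B3LYP-D3(BJ)/def2-SVP in the gas phase, in free energy (harmonic, 1 atm), above the separated molecules. The low-mode treatment brings a 29.1 kcal/mol barrier at ωB97M-V/def2-TZVP//B3LYP-D3(BJ)/def2-SVP in the gas phase, in free energy (low modes after Grimme, 1 atm), above the separated molecules. Switching the standard state, the harmonic treatment gives a 27.2 kcal/mol barrier at ωB97M-V/def2-TZVP//B3LYP-D3(BJ)/def2-SVP in the gas phase, in free energy (harmonic, 1 M), above the separated molecules, and the low-mode treatment gives a 27.2 kcal/mol barrier at ωB97M-V/def2-TZVP//B3LYP-D3(BJ)/def2-SVP in the gas phase, in free energy (low modes after Grimme, 1 M), above the separated molecules.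

What happens if the geometries stay put and only the level of theory is swapped? Level after level on the same structures (the saddle point and the minima on both sides, from B3LYP-D3(BJ)/def2-SVP), the barrier in electronic energy above the separated molecules in the gas phase reads 11.0 kcal/mol at B3LYP-D3(BJ)/def2-SVP, 18.0 kcal/mol at B3LYP/6-31G(d), 9.6 kcal/mol at B3LYP-D3(BJ)/6-31G(d), 11.9 kcal/mol at M06-2X/6-31G(d) and 14.4 kcal/mol at ωB97M-V/def2-TZVP. Each shift is worth noting on its own. First, going from B3LYP-D3(BJ)/def2-SVP to B3LYP/6-31G(d)//B3LYP-D3(BJ)/def2-SVP, in electronic energy in the gas phase, raises the barrier, counted from the separated molecules, by 7.0 kcal/mol. Next, going from B3LYP-D3(BJ)/def2-SVP to B3LYP-D3(BJ)/6-31G(d)//B3LYP-D3(BJ)/def2-SVP, in electronic energy in the gas phase, lowers the barrier, counted from the separated molecules, by 1.4 kcal/mol. Then, going from B3LYP-D3(BJ)/def2-SVP to M06-2X/6-31G(d)//B3LYP-D3(BJ)/def2-SVP, in electronic energy in the gas phase, moves the barrier, counted from the separated molecules, by 0.9 kcal/mol: the two values count as about the same.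

And with a continuum model around the molecules? Going from the gas phase to a conductor-like polarizable continuum model of acetonitrile at B3LYP-D3(BJ)/def2-SVP, in electronic energy, raises the barrier, counted from the separated molecules, by 1.7 kcal/mol. Second model: going from the gas phase to the SMD (solvation model based on density) continuum model of acetonitrile at B3LYP-D3(BJ)/def2-SVP, in electronic energy, raises the barrier, counted from the separated molecules, by 1.1 kcal/mol. Third: going from the gas phase to a conductor-like polarizable continuum model of toluene at B3LYP-D3(BJ)/def2-SVP, in electronic energy, moves the barrier, counted from the separated molecules, by 1.0 kcal/mol: the two values count as about the same. Fourth: going from the gas phase to the SMD (solvation model based on density) continuum model of toluene at B3LYP-D3(BJ)/def2-SVP, in electronic energy, moves the barrier, counted from the separated molecules, by 0.7 kcal/mol: the two values count as about the same.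

Where does the step lead? The ring closure has a -20.8 kcal/mol reaction energy at B3LYP-D3(BJ)/def2-SVP in the gas phase, in electronic energy, between the minima at the two ends of the path. It also has a -28.9 kcal/mol reaction energy at ωB97M-V/def2-TZVP//B3LYP-D3(BJ)/def2-SVP in the gas phase, in electronic energy, between the minima at the two ends of the path.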